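On seeing `C[C:1](=[CH2:6])[C:2](c1ccc(C#N)cc1)=[N+:3]=[N-:5]>>C[C:1]1=[C:2](c2ccc(C#N)cc2)[N:3]=[N:5][CH2:6]1`, the forecaster thought of a chain closing on itself. The step drawn here, read from left to right, is a 1,5-electrocyclisation of a vinyldiazo compound to a 3H-pyrazole.

I read the drawing before anything else. The chain runs C6, C1, C2, N3, N5. That makes five atoms, and C6 and N5 are its two ends. C6 is a terminal methylene. N5 is the terminal nitrogen of the diazo group. C1 carries a methyl group. C2 carries the aryl ring, and that ring carries the cyano group. C6-N5 forms. C6-C1 drops to a single bond. C1-C2 rises to a double bond. C2-N3 drops to a single bond. The product holds a five-membered ring. I fix that reading and move on.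

Now I follow the forecaster toward a barrier. It reasoned that the new bond would be paid for by a shift of pi electrons. The forecaster judged the closure to be symmetry-allowed. The forecaster reasoned that the aryl ring on C2 would conjugate with the diazo carbon. It reasoned that this conjugation would stabilise the open reactant and would be partly sacrificed on closing. The forecaster concluded that the electron-poor aryl group should raise the barrier somewhat. The methyl group on C1 should have little electronic effect. It should add some conformational cost to bringing the diazo arm and the alkene together. The forecaster judged that neither effect would be large. A barrier in the usual range for such closures was expected, with the loss of rotational freedom included.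

Then the geometry of the forecast. The forecaster reasoned that bond orders along the chain would shift gradually. The forming C6-N5 bond should still be long at the transition state. The ring should be only partly puckered there. The forecaster reasoned that bond formation would have come only partway while the chain had already gone planar. It concluded that the transition state would be central.

I turn to the calculation now. What kind of path does it find? The path has a single stage. Its saddle point carries a single imaginary frequency of 506i cm-1.

I start with the new bond, at the closed end of the path. The calculation places C6-N5 at 1.46 Å at the product end of the path. I step back along the path and find C6-N5 at 2.20 Å at the transition state. The forecast of 2.15 Å for C6-N5 was 0.05 Å too short, which counts as a hit.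

How far has each bond come at that point? I need a convention for the answer. The charges are IAO charges and the bond orders are of Wiberg's kind, in the IAO basis, at B3LYP-D3(BJ)/def2-SVP. The new contact shows C6-N5 with a bond order of 0.42 at the transition state. Along the chain I note C1-C2 with a bond order of 1.32, C6-C1 with a bond order of 1.46 and N3-N5 with a bond order of 2.12. C6-N5 stands at 39% of its change in bond order. The blind forecast that the transition state would be central does not hold: this is an early transition state.

Now the charges on the two atoms that meet. I set -0.30 e on C6 at the reactant end of the path beside -0.34 e on C6 at the transition state. At the other end of the chain I set -0.10 e on N5 at the reactant end of the path beside -0.07 e on N5 at the transition state.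

Energies come next. Energies are given in free energy (harmonic, 1 M) at ωB97M-V/def2-TZVP//B3LYP-D3(BJ)/def2-SVP in the gas phase, unless something else is named, and a barrier is counted from the minimum at the reactant end of the path. Across the whole step I have a reaction energy in free energy (harmonic, 1 M) between the minima at the two ends of the path at ωB97M-V/def2-TZVP//B3LYP-D3(BJ)/def2-SVP in the gas phase that comes to -15.1 kcal/mol.

Then I ask what a continuum does to the climb. Four treatments answer that. Going from the gas phase to a conductor-like polarizable continuum model of acetonitrile at B3LYP-D3(BJ)/def2-SVP, in electronic energy, moves the barrier, counted from the reactant at its lowest located minimum, by 0.7 kcal/mol, which counts as about the same. Going from the gas phase to the SMD (solvation model based on density) continuum model of acetonitrile at B3LYP-D3(BJ)/def2-SVP, in electronic energy, lowers the barrier, counted from the reactant at its lowest located minimum, by 1.3 kcal/mol. Going from the gas phase to a conductor-like polarizable continuum model of toluene at B3LYP-D3(BJ)/def2-SVP, in electronic energy, moves the barrier, counted from the reactant at its lowest located minimum, by 0.3 kcal/mol, which counts as about the same. Going from the gas phase to the SMD (solvation model based on density) continuum model of toluene at B3LYP-D3(BJ)/def2-SVP, in electronic energy, moves the barrier, counted from the reactant at its lowest located minimum, by 0.7 kcal/mol, which counts as about the same.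

Last comes the climb itself. Keeping the structures of the saddle point and of the minima on both sides as B3LYP-D3(BJ)/def2-SVP gave them, the barrier in free energy (harmonic, 1 M) above the minimum at the reactant end of the path in the gas phase is 23.3 kcal/mol at B3LYP-D3(BJ)/def2-SVP, 23.5 kcal/mol at B3LYP-D3(BJ)/def2-TZVP, 23.4 kcal/mol at PBE0-D3(BJ)/def2-SVP, 25.8 kcal/mol at ωB97X-D/def2-SVP and 24.7 kcal/mol at ωB97M-V/def2-TZVP. The blind forecast of 21.0 kcal/mol for the barrier in free energy (harmonic, 1 M) above the minimum at the reactant end of the path at ωB97M-V/def2-TZVP//B3LYP-D3(BJ)/def2-SVP in the gas phase was 3.7 kcal/mol too low.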